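In `Br/[CH:6]=[CH:8]/[CH:5]=[CH2:3].CN(C)C(=O)[CH:7]=[CH2:4]>>CN(C)C(=O)[C@H:7]1[CH2:3][CH:5]=[CH:8][C@@H:6](Br)[CH2:4]1`, two new bonds have to be made: C3-C7 forms and C6-C4 forms.

The step drawn here, read from left to right, is a Diels-Alder reaction.

What are the two molecules on the left? The diene `[CH2:3]=[CH:5]/[CH:8]=[CH:6]/Br` is a chain of four carbons, C3, C5, C8 and C6, with double bonds at C3-C5 and C8-C6 and a bromine atom on the end carbon C6. The dienophile `[CH2:4]=[CH:7]C(=O)N(C)C` has its double bond at C7-C4. C7 carries the dimethylamide group through the carbonyl carbon, and C4 is a methylene end, as is C3.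

What stands on the right? The product `CN(C)C(=O)[C@H:7]1[CH2:3][CH:5]=[CH:8][C@@H:6](Br)[CH2:4]1` is a single molecule, a six-membered carbon ring that runs C7, C3, C5, C8, C6, C4 and back to C7. C3 and C4 are methylene groups in the ring. C6 and C7 each keep one hydrogen, are drawn as stereocentres, and have C4 between them.

What becomes of the bonds already present? No pair of bonded atoms comes apart. C3-C5 drops to a single bond, C8-C6 drops to a single bond and C7-C4 drops to a single bond. C5-C8, the single bond of the diene, rises to a double bond, the one double bond of the ring.

A reaction energy is the difference between the separate, relaxed molecules of the two sides; one set of geometries, optimised at B3LYP-D3(BJ)/def2-SVP, serves both levels; all energies are electronic energies in the gas phase. From M06-2X/def2-TZVP to ωB97M-V/def2-TZVP this step's reaction energy goes from -47.2 kcal/mol to -49.3 kcal/mol: a shift of -2.1 kcal/mol. Over 4,069 counted steps of this class, the shift has its median at -2.7 kcal/mol; -4.1 kcal/mol to -1.8 kcal/mol holds eight of ten; this step, one of those counted, lies inside that span. For a further step in this class, its reaction energy at M06-2X/def2-TZVP less 2.7 kcal/mol stands for the one at ωB97M-V/def2-TZVP; 1.4 kcal/mol is the margin (how far that span reaches from its median); it is the shift's spread that the margin measures: how near either level comes to the true value is another matter. On this step: -47.2 kcal/mol less 2.7 kcal/mol gives -49.9 kcal/mol; the value computed at ωB97M-V/def2-TZVP is -49.3 kcal/mol; the difference, 0.6 kcal/mol, is inside the margin.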